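On the board, before anybody says anything: `COC(OC)/[C:6](=[CH:7]/[CH:5]=[N:3]/C)[O:4][C:8](C)=O>>COC(OC)[C:6](/[CH:7]=[CH:5]\[N:3](C)[C:8](C)=O)=[O:4]`. The forecaster thought at once that the acetyl group on C8 would move from O4 to N3. As drawn, from left to right, this step is a 1,5-shift of an acyl group from oxygen to nitrogen.

Let us read the drawing ourselves, atom by atom. On the left, O4 is bonded to C6 and to C8, C6 is double-bonded to C7, C7 is joined to C5, and C5 is double-bonded to N3. C8 carries a methyl group and its own carbonyl oxygen. N3 carries a methyl group, and C6 also bears the carbon with the two methoxy groups. Going to the right, N3-C8 forms and O4-C8 breaks. C6-O4 rises to a double bond and C5-C7 rises to a double bond. C7-C6 drops to a single bond and N3-C5 drops to a single bond.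

Now we follow the forecaster, who had only this drawing and no numbers. The forecaster pictured the lone pair of N3 attacking C8 as the bond to O4 loosened. It reasoned that N3 with its methyl group would be a reasonable nucleophile. It argued that O4 should leave easily, since it would become a carbonyl oxygen. Some twisting of the chain should be needed to bring N3 over C8. C8 should become roughly tetrahedral, with both partial bonds long. The forecaster concluded that this would be the barrier of a concerted acyl transfer without solvent assistance, and it guessed a figure for that barrier. The forecaster expected N3-C8 to be the longer of the two partial bonds, with both stretched beyond normal single bonds, and it put a figure on each. The forecaster judged that the transition state would be central.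

So much for the reasoning from the drawing. We now open the calculation and take the questions one at a time, beginning with the kind of point we are standing on. The calculation locates the saddle point between the two structures on the board, with a single imaginary frequency of 303i cm-1.

Next, how high is that pass? The level is ωB97M-V/def2-TZVP//B3LYP-D3(BJ)/def2-SVP in the gas phase and the energies are given in electronic energy, unless something else is named; a barrier is counted from the minimum at the reactant end of the path. The climb from the left-hand structure comes out as a barrier in electronic energy above the minimum at the reactant end of the path at ωB97M-V/def2-TZVP//B3LYP-D3(BJ)/def2-SVP in the gas phase that comes to 10.0 kcal/mol. The blind forecast of 28.0 kcal/mol for the barrier in electronic energy above the minimum at the reactant end of the path at ωB97M-V/def2-TZVP//B3LYP-D3(BJ)/def2-SVP in the gas phase was 18.0 kcal/mol too high. For the step as a whole, we write next to it a -3.8 kcal/mol reaction energy in electronic energy between the minima at the two ends of the path at ωB97M-V/def2-TZVP//B3LYP-D3(BJ)/def2-SVP in the gas phase.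

Let us turn to the geometry, and to the bond that forms. The optimised saddle point has an N3-C8 distance of 1.84 Å at the transition state. The forecast of 1.95 Å for N3-C8 was 0.11 Å too long, which counts as a hit. Beside it on the board we put an N3-C8 distance of 1.41 Å at the product end of the path.

What about the bond that breaks? Here we start from an O4-C8 distance of 1.37 Å at the reactant end of the path and come to an O4-C8 distance of 1.53 Å at the transition state. The forecast of 1.70 Å for O4-C8 was 0.17 Å too long.

Distances are one way of reading the saddle point, and electron counts are another. By bond order is meant the Wiberg bond order in the IAO basis, by charge the IAO charge, at B3LYP-D3(BJ)/def2-SVP. The two bonds of the shift carry a bond order of 0.46 for N3-C8 at the transition state and a bond order of 0.70 for O4-C8. Along the chain we read a bond order of 1.22 for C5-C7 and a bond order of 1.21 for C6-O4. Beside these stand a bond order of 1.65 for N3-C5 and a bond order of 1.55 for C7-C6.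

What do the atoms at the two ends of the shift carry? For the nitrogen we set -0.27 e on N3 at the reactant end of the path beside -0.17 e on N3 at the transition state. For the oxygen the pair is -0.32 e on O4 at the reactant end of the path and -0.35 e on O4 at the transition state. The acyl carbon between them has 0.55 e on C8 at the reactant end of the path and 0.51 e on C8 at the transition state.

We look once more at the motion across the saddle point. N3-C8 makes up 83% of the stretching of the two forming and breaking bonds in the imaginary mode, and O4-C8 makes up 17% of the stretching of the two forming and breaking bonds in the imaginary mode.

How far along have the bonds come? N3-C8 has made 42% of its change in bond order at the transition state, and O4-C8 has made 29% of its change in bond order. On average the two forming and breaking bonds stand at 35% of their change in bond order, and the calculation has a synchronicity of 0.82 at the transition state. The blind forecast that the transition state would be central does not hold: the transition state is early.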